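Question: for the fragmentation `[H]/[N:3]=[C:7](\N)[CH2:9][CH2:2][CH2:4]C>>N[C:7]([NH2:3])=[CH2:9].C[CH:4]=[CH2:2]`, how high is the barrier, how long are the two bonds to the moving hydrogen at the saddle point, and where along the path does that saddle point lie?

The forecaster thought at once of a ring of six atoms, made of N3, C7, C9, C2, C4 and H4, around which the electrons would shift in a single pass. The drawn structures say what has to happen. In the reactant `[H]/[N:3]=[C:7](\N)[CH2:9][CH2:2][CH2:4]C` the hydrogen H4 sits on C4, and in the product `[CH2:9]=[C:7](N)[NH2:3]` it sits on N3. The bond C4-H4 breaks, and the bond N3-H4 forms. The bond C2-C9 breaks, and this releases the second product, `[CH2:2]=[CH:4]C`. C4-C2 rises to a double bond. C7-C9 rises to a double bond. C7-N3 drops to a single bond.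

On the height of the barrier, the forecaster reasoned that giving up two sigma bonds and a pi bond in exchange for one new bond to hydrogen and two pi bonds would be costly. It thought that the amino group on C7 would push electron density toward N3 and make that nitrogen a more willing acceptor of the hydrogen, which should take something off the cost. The forecaster judged that a hydrogen on a secondary carbon would come away a little more readily than one on a primary carbon. On the position of the saddle point, the forecaster argued that the diamino alkene would be the less stable tautomer of an amidine, so that the step should cost energy overall. From this it inferred that the saddle point would be displaced toward the products. The hydrogen was therefore expected to be past the midpoint of its journey, stretched away from C4 and already closer to N3.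

Now the calculation, beginning with the geometry. As for the course of the reaction, the path runs in one stage. At the start the calculation gives a C4-H4 distance of 1.10 Å at the reactant end of the path and a C2-C9 distance of 1.54 Å. The saddle point shows 1.17 Å for N3-H4 and 1.55 Å for C4-H4 and 2.07 Å for C2-C9 at the transition state. When the transfer is over, the new bond to nitrogen has an N3-H4 distance of 1.02 Å at the product end of the path.

How far has each bond changed at that point? A word on definitions comes here: bond orders are Wiberg bond orders in the IAO basis and charges are IAO charges, at B3LYP-D3(BJ)/def2-SVP. For the hydrogen transfer the calculation gives a bond order of 0.60 for N3-H4 at the transition state and a bond order of 0.30 for C4-H4. The carbon-carbon bond that is given up has a bond order of 0.50 for C2-C9. In terms of progress, N3-H4 stands at 65% of its change in bond order, and C4-H4 stands at 69% of its change in bond order. For the third bond, C2-C9 stands at 50% of its change in bond order. Over the whole set, on average the three forming and breaking bonds stand at 61% of their change in bond order. The hydrogen in flight carries 0.12 e on H4 at the reactant end of the path and 0.22 e on H4 at the transition state.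

The energies remain. By convention, energies are given in electronic energy at ωB97M-V/def2-TZVP//B3LYP-D3(BJ)/def2-SVP in the gas phase, unless something else is named, and a barrier is counted from the minimum at the reactant end of the path. For the climb the calculation gives a barrier of 61.2 kcal/mol in electronic energy above the minimum at the reactant end of the path at ωB97M-V/def2-TZVP//B3LYP-D3(BJ)/def2-SVP in the gas phase. Across the three methods applied to one geometry, the same saddle point gives a barrier in electronic energy above the minimum at the reactant end of the path in the gas phase of 55.0 kcal/mol at B3LYP-D3(BJ)/def2-SVP, 59.6 kcal/mol at M06-2X/def2-TZVP and 61.2 kcal/mol at ωB97M-V/def2-TZVP. For the balance of the step the calculation gives a reaction energy of 27.2 kcal/mol in electronic energy between the minima at the two ends of the path at ωB97M-V/def2-TZVP//B3LYP-D3(BJ)/def2-SVP in the gas phase.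

The verdicts follow item by item. On the barrier: the blind forecast of 47.0 kcal/mol for the barrier in electronic energy above the minimum at the reactant end of the path at ωB97M-V/def2-TZVP//B3LYP-D3(BJ)/def2-SVP in the gas phase came out 14.2 kcal/mol too low. On the new bond to nitrogen: the blind forecast of 1.28 Å for N3-H4 at the transition state came out 0.11 Å too long, which counts as a hit. On the bond from carbon to hydrogen: the forecast of 1.40 Å for C4-H4 came out 0.15 Å too short, which counts as a hit. On the position of the saddle point: the blind forecast that the transition state would be late holds: the saddle point is late.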